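Bonds to make and break in `CCC(=O)[N:7]=[S@:8](C)[C:4](C)(C)[CH3:5]>>CCC(=O)[NH:7][S:8]C.C[C:4](C)=[CH2:5]`: H5-N7 forms, while H5-C5 and C4-S8 break. As drawn, from left to right, this step is a syn elimination of a sulfilimine over five centres, the nitrogen taking the beta hydrogen, giving an alkene and a sulfenamide. The reactant is a single molecule, a sulfilimine with N7 doubly bonded to S8. N7 carries a propanoyl group, attached through its carbonyl carbon. S8 carries a methyl group and a tert-butyl group, the latter attached through C4, and S8 is a stereocentre as drawn. C4 is a quaternary carbon: besides S8, it bears two methyl groups and C5, which is a third methyl group. H5 is one of the three hydrogens on C5. The reacting atoms are linked as a chain, running from N7 through S8 and C4 to C5 and on to H5. There are two products. In the sulfenamide, N7 now bears the former H5 and has a single bond to S8, and S8 has lost its tert-butyl group. In the other product, isobutene, C5-C4 rises to a double bond, which makes C5 a methylene end.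

Both barriers start from the reactant at its lowest located minimum; B3LYP-D3(BJ)/def2-SVP, gas phase, is the level of geometries, harmonic frequencies and energies alike; in this class one molecule passes through the saddle point. The energy that vibrations keep at absolute zero, the zero-point energy, differs between starting point and saddle point: that difference is added to the electronic barrier. The electronic barrier of this step, 20.6 kcal/mol, becomes 16.9 kcal/mol with zero-point energy: the correction amounts to -3.7 kcal/mol. The median of the corrections over 95 counted steps of this class is -3.7 kcal/mol; between -3.9 kcal/mol and -3.5 kcal/mol lie four of five; the step told here lies inside that range. A margin of 0.2 kcal/mol around the electronic barrier less 3.7 kcal/mol took in at least four in five of these steps: keep it for a further step. Here: 20.6 kcal/mol less 3.7 kcal/mol leaves 16.9 kcal/mol, against 16.9 kcal/mol computed: 0.0 kcal/mol apart, inside the margin. With the geometries unchanged, a better level, ωB97M-V/def2-TZVP, gives this step an electronic barrier of 32.5 kcal/mol.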